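`C/[C:8](N)=[CH:5]/[N:7]=[C:9](\C)O`

What does an amino group on C8, in place of a hydrogen, do to the closure of a four-membered ring?

The two reactions are `C/[C:8](N)=[CH:5]/[N:7]=[C:9](\C)O>>C[C:8]1(N)[CH:5]=[N:7][C:9]1(C)O` for the amino member and `C/[C:9](O)=[N:7]\[CH:5]=[CH:8]\C>>C[C:9]1(O)[N:7]=[CH:5][CH:8]1C` for the hydrogen member. In both, the chain runs C8, C5, N7, C9, and its two ends are joined. C9-C8 forms, and the reacting atoms make a ring of four. C9 carries a methyl and a hydroxyl group in both members, and C8 carries a methyl group in both. The one group that varies sits directly on C8, an atom that gains a bond.

How high is the barrier in each member? For the energies, what follows is electronic energy at ωB97M-V/def2-TZVP on geometries from B3LYP-D3(BJ)/def2-SVP in the gas phase wherever nothing else is named, with each barrier counted from the minimum at the reactant end of the path. The calculation gives the following for the pair: from the hydrogen member to the amino member the barrier in electronic energy above the minimum at the reactant end of the path at ωB97M-V/def2-TZVP//B3LYP-D3(BJ)/def2-SVP in the gas phase goes up by 10.7 kcal/mol, from 40.4 kcal/mol to 51.1 kcal/mol.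

Does that difference hang on the method used for the energies? At the level of the geometries the calculation gives a barrier of 42.3 kcal/mol in electronic energy above the minimum at the reactant end of the path at B3LYP-D3(BJ)/def2-SVP in the gas phase for the hydrogen member. Beside it stands a barrier of 52.3 kcal/mol in electronic energy above the minimum at the reactant end of the path at B3LYP-D3(BJ)/def2-SVP in the gas phase for the amino member.

The varied group stands on C8. C9-C8 is the bond to ask about at the transition state. How far has it come in each member? Here by bond order is meant the Wiberg bond order in the IAO basis, at B3LYP-D3(BJ)/def2-SVP. According to the calculation, the share of its change in bond order that C9-C8 has made at the transition state of the hydrogen member, 51%, is larger than that at the transition state of the amino member, 45%.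

Where on the path does the transition state lie? By the calculation, the transition state is central in both members.

Where does the step end? The ring product keeps the amino group, or the hydrogen, on a C8 that now has four single bonds. The calculation finds that the reaction energy in electronic energy between the minima at the two ends of the path at ωB97M-V/def2-TZVP//B3LYP-D3(BJ)/def2-SVP in the gas phase for the hydrogen member, 15.4 kcal/mol, is lower than that for the amino member, 18.9 kcal/mol.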